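The cyanomethyl member is drawn as `N#CC[C@@H:6]1[CH:1]=[CH:4][CH2:2][N:7]=[N:8]1>>N#CC/[CH:6]=[CH:1]\[CH:4]=[CH2:2].[N:7]#[N:8]`, and the 3-furyl member as `c1cc([C@@H:6]2[CH:1]=[CH:4][CH2:2][N:7]=[N:8]2)co1>>c1cc(/[CH:6]=[CH:1]\[CH:4]=[CH2:2])co1.[N:8]#[N:7]`. The two reactions shown share their class: either one, taken from left to right as drawn, is a retro-Diels-Alder loss of dinitrogen from a 3,6-dihydropyridazine to a diene.

Both reactions have one molecule on the left-hand side, a six-membered ring that holds two adjacent nitrogen atoms and one carbon-carbon double bond. The ring runs C6, C1, C4, C2, N7, N8 and back to C6, with C1-C4 and N7-N8 drawn as double bonds. The right-hand side of each reaction holds two molecules: dinitrogen, made of N7 and N8, and an open-chain diene with C6, C1, C4 and C2 in a row. The ring bonds C6-N8 and C2-N7 are gone on that side. C6-C1 and C4-C2 are double bonds on the right-hand side and single bonds on the left-hand side; C1-C4 drops to a single bond, and N7-N8 is a triple bond. The one group that is changed stands on C6, an atom whose bonds change: a cyanomethyl group in the cyanomethyl member, a 3-furyl group in the 3-furyl member. In the cyanomethyl member a methylene carbon is bonded to C6, and the cyano group is bonded to that methylene carbon. In the 3-furyl member a carbon of the furan ring is bonded to C6. On the right-hand side the same group is bonded to C6, now a terminal carbon of the diene.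

Reactants and products keep the structures optimised at B3LYP-D3(BJ)/def2-SVP, where their harmonic frequencies are computed as well; a difference of 1.0 kcal/mol or less is too close to call; above that, the lower reaction energy is the more negative or less positive one; for both members the reaction energy is taken between the separate, relaxed molecules of the two sides, right-hand side less left-hand side; the four reaction energies are computed at B3LYP-D3(BJ)/def2-SVP for the gas phase; in the free energies the temperature is 298.15 K and each molecule is an ideal gas at 1 atm; one molecule ends as two in both reactions: translation and rotation are gained at the cost of vibration, a gain of entropy that the free energy counts and the electronic energy does not. The cyanomethyl member's reaction energy in electronic energy amounts to -31.2 kcal/mol, the 3-furyl member's to -36.5 kcal/mol, so that the 3-furyl member lies 5.3 kcal/mol lower. The cyanomethyl member has a reaction energy of -47.1 kcal/mol in free energy, the 3-furyl member one of -51.3 kcal/mol: the 3-furyl member is lower in reaction energy by 4.2 kcal/mol. Subtracting the cyanomethyl member's reaction energy from the 3-furyl member's gives the energy of a formal exchange: the 3-furyl member's reaction forwards, the cyanomethyl member's backwards. Between electronic energy and free energy the shifts in reaction energy are -15.9 kcal/mol for the cyanomethyl member, -14.8 kcal/mol for the 3-furyl member: the difference goes from -5.3 kcal/mol to -4.2 kcal/mol, a change of 1.1 kcal/mol. The count for this class covers 315 pairs built from 253 reactions: by size, reaction energies shift by 14.8 kcal/mol in the median and differences change by 0.4 kcal/mol; eight in ten differences change by no more than 0.8 kcal/mol; a lower member can be named in electronic energy in 240 pairs: in free energy the same member is lower in 216, the other in none, and the call is too close in 24; the pairs counted for the class include this pair. If a further pair from the class is to be judged, the difference in electronic energy serves as the estimate in free energy, to within 0.8 kcal/mol eight times out of ten; the ranking is kept in 216 of 240 ranked pairs; for a single reaction energy the median shift is 14.8 kcal/mol: at least twice a difference's 0.4 kcal/mol; what is measured is the change of the kind of energy, not the error of the harmonic treatment. For this pair the rule is off by 1.1 kcal/mol, a miss outside the 0.8 kcal/mol that covers eight pairs in ten; in electronic energy as in free energy, the lower reaction energy belongs to the 3-furyl member.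

How often such an estimate holds was counted on some computed cases of the class; for further cases it may hold less often.

With the geometries unchanged, a better level, ωB97M-V/def2-TZVP, gives electronic reaction energies of -36.2 kcal/mol for the cyanomethyl member and -39.5 kcal/mol for the 3-furyl member.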